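`c1ccc([C:1]#[N+:3][N-:8][C:9](c2cccnc2)=[CH2:7])cc1>>c1ccc([C:1]2=[N:3][N:8]=[C:9](c3cccnc3)[CH2:7]2)cc1`

`FC(F)(F)[C:9](=[CH2:7])[N-:8][N+:3]#[C:1]c1ccccc1>>FC(F)(F)[C:9]1=[N:8][N:3]=[C:1](c2ccccc2)[CH2:7]1`

Each of the two reactions drawn here, read from left to right, is a 1,5-electrocyclisation of an N-vinyl nitrile imine.

The single change between the two structures is the group on C9: a 3-pyridyl group in the 3-pyridyl member, a trifluoromethyl group in the trifluoromethyl member. The rest of the two reactants is alike. Each holds an open chain of five atoms, C1, N3, N8, C9 and C7. C1 carries a phenyl ring and is triply bonded to N3, which bears a formal positive charge. N8 is bonded to N3, bears a formal negative charge and joins this nitrile imine unit to C9. C9 is doubly bonded to C7, a methylene end. In both members, one new bond forms, C1-C7, between the two ends of the chain, and it closes the ring. No bond breaks. In the same step, C1-N3 drops to a double bond, N8-C9 rises to a double bond and C9-C7 drops to a single bond. The formal charges on N3 and N8 are gone in the products. The varied group sits directly on C9, an atom of the chain that stays bonded to N8 and C7 and stands next to C7, one of the two atoms of the new bond. Each product is a neutral five-membered ring of C1, N3, N8, C9 and C7, in which C7 is a methylene group between C1 and C9, with the phenyl ring on C1 and the varied group on C9.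

The kind of energy and the level stay the same throughout: electronic energy, at B3LYP-D3(BJ)/def2-SVP; both media are asked on one set of geometries, optimised in the gas phase; no lower barrier is named where the two lie within 1.0 kcal/mol; the two barriers have one kind of zero: the reactant at its lowest located minimum.

The 3-pyridyl member comes to a barrier of 16.0 kcal/mol in the gas phase, the trifluoromethyl member to one of 19.3 kcal/mol: the two lie 3.3 kcal/mol apart, and the 3-pyridyl member has the lower barrier.

In a conductor-like polarizable continuum model of acetonitrile, the 3-pyridyl member has a barrier of 16.1 kcal/mol and the trifluoromethyl member one of 17.6 kcal/mol: the two lie 1.5 kcal/mol apart, and the 3-pyridyl member has the lower barrier.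

Going from the gas phase to the conductor-like model of acetonitrile, the barrier of the 3-pyridyl member moves by +0.1 kcal/mol, that of the trifluoromethyl member by -1.7 kcal/mol; the gap between the two, counted as the trifluoromethyl member's barrier less the 3-pyridyl member's, changes from +3.3 kcal/mol to +1.5 kcal/mol, by 1.8 kcal/mol.

For the 86 pairs counted in this class, which 59 reactions make up, barriers move by 0.5 kcal/mol in the median, gaps by 0.4 kcal/mol, each taken without its sign; in eight of ten pairs the gap moves by 0.7 kcal/mol at most; the order that is called in the gas phase, in 41 pairs, stands in the conductor-like model of acetonitrile in 29, is turned round in none and is too close to call in 12; this pair is among those counted.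

When a further pair of the class is taken up, carry the gap over from the gas phase to the conductor-like model of acetonitrile unchanged and allow 0.7 kcal/mol, which covers eight cases of ten; a barrier by itself moves by 0.5 kcal/mol in the median, more than a gap (0.4 kcal/mol) but less than twice as far; these numbers are on the change of medium alone, not on how true the continuum model is.

With 1.8 kcal/mol, the move of this pair's gap lies beyond the 0.7 kcal/mol that eight of ten keep; the pair's order holds: the 3-pyridyl member has the lower barrier in the gas phase and in the conductor-like model of acetonitrile.

How often such an estimate holds was counted on some computed cases of the class; for further cases it may hold less often.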